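A forecaster working blind could see the structures, the bonds that change, the level of theory, the medium and the question asked, but no energy, no distance and no bond order from the calculation. The reaction as drawn is `C/[CH:7]=[CH:5]/[CH:8]=[CH2:6].CC/[CH:1]=[N:4]/C>>CC[C@H:1]1[CH2:6][CH:8]=[CH:5][C@H:7](C)[N:4]1C`. As drawn, from left to right, this step is a hetero-Diels-Alder reaction of a diene with a heterodienophile. Partner A is `[CH2:6]=[CH:8]/[CH:5]=[CH:7]/C`, which bears C5, C6, C7 and C8, and partner B is `CC/[CH:1]=[N:4]/C`, which bears C1 and N4. The product is a six-membered ring of N4, C1, C6, C8, C5 and C7, with an ethyl group on C1, a methyl group on C7 and a second methyl group on N4. C6 is the methylene end of partner A. C6-C1 and C7-N4 form. C1-N4 drops to a single bond, C6-C8 and C5-C7 each drop to a single bond, and C8-C5 rises to a double bond.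

The forecaster reasoned that the two partners were poorly matched for a fast reaction. It reasoned that partner A carried only a methyl donor and that partner B carried no acceptor. The nitrogen lone pair was thought to offer no help, since it was neither protonated nor coordinated. C1 was thought to be the electrophilic end of partner B. The forecaster thought that C6 was the nucleophilic end of partner A since the methyl group on C7 pushed electron density toward it. The forecaster expected C6-C1 to be considerably more advanced than C7-N4 at the transition state. It reasoned that C7-N4 would have to join a methyl-bearing carbon to a nitrogen with a methyl group of its own and a developing lone-pair repulsion with the diene. The forecaster concluded that C6-C1 would be the short forming bond and that C7-N4 would be the long one.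

For the barrier, the forecaster reasoned that even a parent diene and a parent two-atom dienophile had an electronic barrier to pay. It argued that the move to free energy would add an entropic penalty for bringing two molecules into one tight arrangement. It assumed that contact between the methyl group on C7 and the methyl group on N4 would add a little more. From these terms the forecaster expected one definite figure for the free-energy barrier. The forecaster pictured a transition state in the middle of the reaction coordinate with one bond fairly formed and the other still long.

The calculation treats the exo transition state, whose reacting atoms form a ring of six. This saddle point has a single imaginary frequency of 475i cm-1, and along the path the bonds change in one stage. The new carbon-carbon bond appears in the optimised structure with C6-C1 measuring 2.27 Å at the transition state. The forecast of 2.12 Å for C6-C1 proved 0.15 Å too short, which counts as a hit. The new carbon-nitrogen bond comes with C7-N4 measuring 2.01 Å. The forecast of 2.48 Å for C7-N4 proved 0.47 Å too long. In the finished ring the computed values are C6-C1 measuring 1.54 Å at the product end of the path and C7-N4 measuring 1.47 Å.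

How far have the bonds come at the saddle point? Here the bond orders are of Wiberg's kind, in the IAO basis and the charges are IAO charges, at B3LYP-D3(BJ)/def2-SVP. The two new contacts carry a bond order of 0.35 for C6-C1 at the transition state and a bond order of 0.44 for C7-N4. Inside partner A the calculation finds a bond order of 1.40 for C8-C5, a bond order of 1.50 for C6-C8 and a bond order of 1.38 for C5-C7, and partner B contributes a bond order of 1.52 for C1-N4. C6-C1 has covered 36% of the way to its product bond order, and C7-N4 has covered 44% of the way to its product bond order. The forecast that C6-C1 would be the shorter and more advanced forming bond does not hold: C7-N4 is both shorter and further along. The two forming bonds have made 40% of their change in bond order on average, and the structure has a synchronicity of 0.90 at the transition state. In the motion across the saddle point, C6-C1 makes up 51% of the stretching of the two forming bonds in the imaginary mode, and C7-N4 makes up 49% of the stretching of the two forming bonds in the imaginary mode. The blind forecast that the transition state would be central does not hold: the transition state is early.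

For the energies, here the level is ωB97X-D/def2-TZVP//B3LYP-D3(BJ)/def2-SVP in the gas phase, energies are told in free energy (low modes after Grimme, 1 M) and a barrier is measured from the separated molecules, save where something else is named. The separate partners have these frontier orbitals: partner A has the HOMO of partner A at -6.2 eV at B3LYP-D3(BJ)/def2-SVP and the LUMO of partner A at -0.8 eV at B3LYP-D3(BJ)/def2-SVP, and partner B has the HOMO of partner B at -6.7 eV at B3LYP-D3(BJ)/def2-SVP and the LUMO of partner B at 0.0 eV at B3LYP-D3(BJ)/def2-SVP. The gap from the HOMO of partner A to the LUMO of partner B at B3LYP-D3(BJ)/def2-SVP, 6.2 eV, is larger than the gap from the HOMO of partner B to the LUMO of partner A at B3LYP-D3(BJ)/def2-SVP, 5.9 eV. The next question is what it costs to reshape the two molecules. The electronic distortion energy of partner A at B3LYP-D3(BJ)/def2-SVP in the gas phase, 24.5 kcal/mol, is larger than that of partner B, 10.7 kcal/mol. The 24.5 kcal/mol of electronic energy to distort partner A, the 10.7 kcal/mol of electronic energy to distort partner B and the electronic interaction energy of -17.0 kcal/mol between them add up to the barrier of 18.2 kcal/mol in electronic energy above the separated molecules at B3LYP-D3(BJ)/def2-SVP in the gas phase. The step as a whole comes with a -11.9 kcal/mol reaction energy at ωB97X-D/def2-TZVP//B3LYP-D3(BJ)/def2-SVP in the gas phase, in free energy (low modes after Grimme, 1 M), between the separate, relaxed molecules of the two sides. The climb to the saddle point comes out as a barrier of 39.1 kcal/mol at ωB97X-D/def2-TZVP//B3LYP-D3(BJ)/def2-SVP in the gas phase, in free energy (low modes after Grimme, 1 M), above the separated molecules. The blind forecast of 36.0 kcal/mol for the barrier in free energy (low modes after Grimme, 1 M) above the separated molecules at ωB97X-D/def2-TZVP//B3LYP-D3(BJ)/def2-SVP in the gas phase proved 3.1 kcal/mol too low.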